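In the reactant `O=[S@@:9]1[CH2:2][CH:1]=[CH:5][C@@H:8](c2ccc(F)cc2)[O:6]1`, a para-fluorophenyl group stands on C8, the ring carbon bonded to O6, and C8 also carries one hydrogen. S9, the neighbour of O6 in the ring, bears an exocyclic oxygen and the methylene carbon C2. The ring has six atoms, S9, O6, C8, C5, C1 and C2, with a drawn double bond between C1 and C5, each of which carries one hydrogen. C8 and S9 are both stereocentres as drawn. The whole step reads `O=[S@@:9]1[CH2:2][CH:1]=[CH:5][C@@H:8](c2ccc(F)cc2)[O:6]1>>O=[S:9]=[O:6].Fc1ccc(/[CH:8]=[CH:5]\[CH:1]=[CH2:2])cc1`. As drawn, from left to right, this step is a retro-hetero-Diels-Alder loss of sulfur dioxide from a sultine to a diene. The product side holds two molecules. One is sulfur dioxide, `O=[S:9]=[O:6]`, in which S9 carries O6 and the other oxygen, each by a double bond. The other is the diene `Fc1ccc(/[CH:8]=[CH:5]\[CH:1]=[CH2:2])cc1`, an open chain of four carbons, C2, C1, C5 and C8, with a methylene end at C2 and the para-fluorophenyl group at C8. Across C5-C8, the aryl ring and C1 stand cis. The bonds C2-S9 and C8-O6 break. Between atoms that were unbonded in the reactant, no new bond appears. C1-C5 drops to a single bond. C2-C1, C5-C8 and O6-S9 each rise to a double bond. The energies are electronic, in the gas phase; the geometries come from B3LYP-D3(BJ)/def2-SVP and stay the same at both levels; each reaction energy is taken between the separate, relaxed molecules of the two sides. The reaction energy of this step is 12.5 kcal/mol at B3LYP-D3(BJ)/def2-SVP, 2.4 kcal/mol at B3LYP-D3(BJ)/def2-TZVP: the reaction energy shifts by -10.1 kcal/mol. In this class, with 326 steps counted, the median shift is -10.8 kcal/mol, with eight of ten between -11.6 kcal/mol and -10.1 kcal/mol; this step, one of those counted, lies at the upper end of that span. As to a further step of the class, take 10.8 kcal/mol off the value at B3LYP-D3(BJ)/def2-SVP, and the result estimates that step's reaction energy at B3LYP-D3(BJ)/def2-TZVP, allowing 0.8 kcal/mol, as far as that span reaches from the median; what the margin covers is the shift's spread among the counted steps, not the error of either level. Worked on this step, 12.5 kcal/mol less 10.8 kcal/mol makes 1.7 kcal/mol, against 2.4 kcal/mol at B3LYP-D3(BJ)/def2-TZVP; the difference, 0.7 kcal/mol, is inside the margin.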